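`COC[N:8]=[N+:6]=[N-:2].COC(=O)[C:7]#[C:1]C(F)(F)F`

How high is the barrier of this step, when one saddle point can be quoted as several different numbers?

Start with the bonds that have to be made: N8-C7 and N2-C1, in the reaction `COC[N:8]=[N+:6]=[N-:2].COC(=O)[C:7]#[C:1]C(F)(F)F>>COC[n:8]1[n:6][n:2][c:1](C(F)(F)F)[c:7]1C(=O)OC`. Now read the structures. N8 is the azide nitrogen that carries the methoxymethyl group, and N2 is the terminal nitrogen at the other end of the azide. C7 bears the ester group, and C1 bears the trifluoromethyl group. C7 and C1 stay bonded to each other, and so do N6 and N2, now as members of the new ring. The product holds a five-membered ring of three nitrogens and two carbons. As drawn, from left to right, this step is a 1,3-dipolar cycloaddition of an azide to an alkyne.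

Two questions stand open. How high does the saddle point lie on the way to that ring, and does its height change with the kind of energy we quote? To answer them, let us fix the setting, unless another is named: electronic energy, ωB97M-V/def2-TZVP//B3LYP-D3(BJ)/def2-SVP, the gas phase, with a barrier measured from the separated molecules. Here the calculation arrives at a barrier that comes to 12.1 kcal/mol above the separated molecules, in electronic energy at ωB97M-V/def2-TZVP//B3LYP-D3(BJ)/def2-SVP in the gas phase.

That figure is the bottom rung of a ladder of kinds of energy. What does zero-point energy make of it? The step has a barrier that comes to 12.8 kcal/mol above the separated molecules, in electronic energy with zero-point energy at ωB97M-V/def2-TZVP//B3LYP-D3(BJ)/def2-SVP in the gas phase. At B3LYP-D3(BJ)/def2-SVP in the gas phase, electronic energy with zero-point energy in place of electronic energy moves the barrier, counted from the separated molecules, by 0.7 kcal/mol: the two values count as about the same.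

Enthalpy is the next rung. The enthalpy of activation is the difference in enthalpy between the saddle point and the separated molecules, with zero-point energy and thermal energy counted in. For this saddle point the calculation reports a barrier that comes to 12.4 kcal/mol above the separated molecules, in enthalpy at ωB97M-V/def2-TZVP//B3LYP-D3(BJ)/def2-SVP in the gas phase. At B3LYP-D3(BJ)/def2-SVP in the gas phase, enthalpy in place of electronic energy moves the barrier, counted from the separated molecules, by 0.3 kcal/mol: the two values count as about the same.

What does free energy do to the figure? The saddle point now stands at a barrier that comes to 27.1 kcal/mol above the separated molecules, in free energy (harmonic, 1 atm) at ωB97M-V/def2-TZVP//B3LYP-D3(BJ)/def2-SVP in the gas phase. At B3LYP-D3(BJ)/def2-SVP in the gas phase, free energy (harmonic, 1 atm) in place of electronic energy raises the barrier, counted from the separated molecules, by 15.0 kcal/mol.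

How much hangs on the treatment of the low modes? With those modes handled differently, the step comes out with a barrier that comes to 27.3 kcal/mol above the separated molecules, in free energy (low modes after Grimme, 1 atm) at ωB97M-V/def2-TZVP//B3LYP-D3(BJ)/def2-SVP in the gas phase. At B3LYP-D3(BJ)/def2-SVP in the gas phase, free energy (low modes after Grimme, 1 atm) in place of electronic energy raises the barrier, counted from the separated molecules, by 15.2 kcal/mol.

The last rung is the standard state. Going over to the molar state, the harmonic treatment yields a barrier that comes to 25.2 kcal/mol above the separated molecules, in free energy (harmonic, 1 M) at ωB97M-V/def2-TZVP//B3LYP-D3(BJ)/def2-SVP in the gas phase. At B3LYP-D3(BJ)/def2-SVP in the gas phase, free energy (harmonic, 1 M) in place of electronic energy raises the barrier, counted from the separated molecules, by 13.1 kcal/mol. The same saddle point also stands at a barrier that comes to 25.4 kcal/mol above the separated molecules, in free energy (low modes after Grimme, 1 M) at ωB97M-V/def2-TZVP//B3LYP-D3(BJ)/def2-SVP in the gas phase. At B3LYP-D3(BJ)/def2-SVP in the gas phase, free energy (low modes after Grimme, 1 M) in place of electronic energy raises the barrier, counted from the separated molecules, by 13.3 kcal/mol.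

Where does the step lead? Its end is the ring drawn above. The path shows a -75.3 kcal/mol reaction energy between the minima at the two ends of the path, in electronic energy at ωB97M-V/def2-TZVP//B3LYP-D3(BJ)/def2-SVP in the gas phase. The calculation also shows a -72.5 kcal/mol reaction energy between the minima at the two ends of the path, in electronic energy at B3LYP-D3(BJ)/def2-SVP in the gas phase.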